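`Br[C:7]#[N+:6][O-:4].CSC1=CC(=O)[CH:9]=[CH:8]C1=O`

How high is the barrier of this step, and is there one number for it or several?

The bonds to make are C7-C8 and O4-C9, in the step `Br[C:7]#[N+:6][O-:4].CSC1=CC(=O)[CH:9]=[CH:8]C1=O>>CSC1=CC(=O)[C@@H:9]2[O:4][N:6]=[C:7](Br)[C@@H:8]2C1=O`. Let us read that drawing slowly. On the left stands a small linear molecule, with bromine on C7, then N6, then O4, which carries the negative charge. Beside it stands a six-membered ring with two carbonyl groups and a methylthio group, and its unsubstituted double bond is C8-C9. Two bonds form, and nothing is drawn as breaking outright. C8-C9 drops to a single bond. C7-N6 is drawn triple on the left and double on the right, and the bromine stays on C7. The atoms C7, N6, O4, C9 and C8 close a ring of five atoms, fused to the six-membered ring.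

The step drawn here, read from left to right, is a 1,3-dipolar cycloaddition of a nitrile oxide to an alkene.

So your question splits into three. How high is the saddle point? From which starting point is that height counted? And what becomes of the number when the same structures are treated at other levels?

Let us fix our terms: the setting, unless another is named: electronic energy, ωB97M-V/def2-TZVP//B3LYP-D3(BJ)/def2-SVP, the gas phase, with a barrier measured from the separated molecules. With that convention, the calculation finds a 7.3 kcal/mol barrier at ωB97M-V/def2-TZVP//B3LYP-D3(BJ)/def2-SVP in the gas phase, in electronic energy, above the separated molecules.

But the two partners also form a complex, and this minimum at the reactant end of the path is a starting point of its own. The same saddle point then carries a 13.5 kcal/mol barrier at ωB97M-V/def2-TZVP//B3LYP-D3(BJ)/def2-SVP in the gas phase, in electronic energy, above the complex of the two partners. Both of these numbers describe one structure, and each is correct for its own zero.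

Now go to the level on which the structures themselves were optimised, and ask how far apart the two zeros lie there. Counted from the complex of the two partners the barrier in electronic energy at B3LYP-D3(BJ)/def2-SVP in the gas phase is 8.4 kcal/mol higher than counted from the separated molecules. Keep basis-set superposition in mind: with a double-zeta basis, partners that sit close use each other's basis functions, so the complex and the saddle point both come out a few kcal/mol too low relative to the separated molecules.

Next, hold the structures still, and change only the level of the energy. Level after level on the same structures (the saddle point and the minima on both sides, from B3LYP-D3(BJ)/def2-SVP), the barrier in electronic energy above the separated molecules in the gas phase reads 2.5 kcal/mol at B3LYP-D3(BJ)/def2-SVP, 4.9 kcal/mol at B3LYP-D3(BJ)/def2-TZVP, 6.6 kcal/mol at M06-2X/6-31G(d), 10.2 kcal/mol at ωB97X-D/def2-TZVP and 7.3 kcal/mol at ωB97M-V/def2-TZVP.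

Each of these can also be read as a shift from the level of the geometry. Set against B3LYP-D3(BJ)/def2-SVP, B3LYP-D3(BJ)/def2-TZVP//B3LYP-D3(BJ)/def2-SVP raises the barrier, counted from the separated molecules, by 2.4 kcal/mol; both barriers are in electronic energy in the gas phase. Next, set against B3LYP-D3(BJ)/def2-SVP, M06-2X/6-31G(d)//B3LYP-D3(BJ)/def2-SVP raises the barrier, counted from the separated molecules, by 4.1 kcal/mol; both barriers are in electronic energy in the gas phase. And finally, set against B3LYP-D3(BJ)/def2-SVP, ωB97X-D/def2-TZVP//B3LYP-D3(BJ)/def2-SVP raises the barrier, counted from the separated molecules, by 7.7 kcal/mol; both barriers are in electronic energy in the gas phase.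

That leaves the far end of the path, the fused product with its new five-membered ring. The step shows a reaction energy of -31.5 kcal/mol at B3LYP-D3(BJ)/def2-SVP in the gas phase, in electronic energy, between the minima at the two ends of the path. It also shows a reaction energy of -41.3 kcal/mol at ωB97M-V/def2-TZVP//B3LYP-D3(BJ)/def2-SVP in the gas phase, in electronic energy, between the minima at the two ends of the path.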